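`C[N+:5](=[CH2:3])[N-:4]C(=O)C(F)(F)F.CO[CH:6]=[CH2:9]`

The dipole `C[N+:5](=[CH2:3])[N-:4]C(=O)C(F)(F)F` is a chain of three atoms: the methylene carbon C3, the nitrogen N5 with its positive formal charge and its methyl group, and the nitrogen N4 with its negative formal charge and its trifluoroacetyl group. The alkene has two carbons, C6, which bears one group, and the methylene end C9. In one member of the pair that group is methoxy, as in `CO[CH:6]=[CH2:9]`; in the other it is methyl, as in `C[CH:6]=[CH2:9]`. The dipole is the same in both. The reaction of the methoxy member is drawn as `C[N+:5](=[CH2:3])[N-:4]C(=O)C(F)(F)F.CO[CH:6]=[CH2:9]>>CO[C@@H:6]1[CH2:3][N:5](C)[N:4](C(=O)C(F)(F)F)[CH2:9]1`. C3-C6 forms and N4-C9 forms, closing a ring that holds N4 and N5 side by side. The varied group stands on C6, an atom that gains a bond to C3.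

From these structures the forecaster reasoned that the trifluoroacetyl group would pull electron density out of the anionic end of the dipole. An electron-poor dipole should then react best with an electron-rich alkene. The methoxy group was thought to raise the filled orbital of the alkene strongly by lone-pair donation, and a methyl group would do so only weakly. The forecaster judged that the bond from C6 to C3 would exploit the polarization of the methoxy alkene poorly, and it expected this to temper the benefit. The forecaster concluded that the methoxy member should have the lower barrier, and it guessed a figure for the gap.

Here the level is ωB97M-V/def2-TZVP//B3LYP-D3(BJ)/def2-SVP in the gas phase, energies are told in electronic energy and a barrier is measured from the separated molecules, save where something else is named. The blind forecast that the methoxy member would have the lower barrier does not hold: the barrier in electronic energy above the separated molecules at ωB97M-V/def2-TZVP//B3LYP-D3(BJ)/def2-SVP in the gas phase for the methoxy member, 17.5 kcal/mol, is higher than that for the methyl member, 12.5 kcal/mol. On the size of the gap, the blind forecast of 2.0 kcal/mol for the gap by which the methoxy member would lie below the other, both barriers taken in electronic energy above the separated molecules at ωB97M-V/def2-TZVP//B3LYP-D3(BJ)/def2-SVP in the gas phase, came out 7.0 kcal/mol too large. In the calculation, the barrier in electronic energy above the separated molecules at ωB97M-V/def2-TZVP//B3LYP-D3(BJ)/def2-SVP in the gas phase of the methoxy member lies 5.0 kcal/mol above that of the methyl member.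

Now to the transition state of each member. By bond order is meant the Wiberg bond order in the IAO basis, by charge the IAO charge, at B3LYP-D3(BJ)/def2-SVP. The transition state is early in both members. The atom to look at next is C6, the carbon that carries the varied group and joins C3. At this carbon, the charge on C6 at the transition state of the methoxy member, 0.03 e, is more positive than that at the transition state of the methyl member, -0.16 e. The other alkene carbon is C9, the end of the new bond to N4. At C9, the charge on C9 at the transition state of the methyl member, -0.22 e, is more positive than that at the transition state of the methoxy member, -0.27 e. For the forming bonds C3-C6 and N4-C9, the mean share of their change in bond order that the two forming bonds have made at the transition state of the methyl member, 30%, is smaller than that at the transition state of the methoxy member, 37%. Turning to the dipole, the two members are about the same in the charge on C3, the charge on N4 and the synchronicity, all at the transition state.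

The step ends in the ring `CO[C@@H]1CN(C)N(C(=O)C(F)(F)F)C1` for the methoxy member and `C[C@H]1CN(C)N(C(=O)C(F)(F)F)C1` for the methyl member. At this end of the path, the reaction energy in electronic energy between the separate, relaxed molecules of the two sides at ωB97M-V/def2-TZVP//B3LYP-D3(BJ)/def2-SVP in the gas phase for the methoxy member, -43.1 kcal/mol, is higher than that for the methyl member, -45.2 kcal/mol. A second pair of barriers stands beside the first: the barrier in electronic energy above the separated molecules at B3LYP-D3(BJ)/def2-SVP in the gas phase for the methoxy member, 10.8 kcal/mol, is higher than that for the methyl member, 6.3 kcal/mol.

Which charge at the transition state goes along with the barrier in this pair?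

In this pair the lower barrier in electronic energy above the separated molecules at ωB97M-V/def2-TZVP//B3LYP-D3(BJ)/def2-SVP in the gas phase goes with the less negative charge on C9 at the transition state.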